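`[H]/N=C(\C)[N:5](N)[O:6][CH3:1]`

C1-N5 to form and C1-O6 to break: those are the two bonds to look for in `[H]/N=C(\C)[N:5](N)[O:6][CH3:1]>>[H]/N=C(\C)[N+:5](N)([O-:6])[CH3:1]`. The class of this step gathers steps that start from one molecule, drawn from two public data sets and recomputed alike, in each of which, as here, a carbon-nitrogen bond forms and a carbon-oxygen bond breaks. Membership goes by the changing bonds and by which of them share an atom, not by what else the molecule bears; the largest member has 10 non-hydrogen atoms.

What is the starting molecule? You have one open molecule built round N5, and neither side of the arrow has a ring. N5 carries three single bonds: one to an amino group, one to O6, and one to a carbon that bears a methyl group and a double bond to an imine nitrogen with its hydrogen. What does O6 carry? It has two single bonds, one to N5 and one to C1, and that makes a methoxy group on N5. C1 is the methyl carbon of that methoxy group, with three hydrogens and O6 as its neighbours. Which atoms does C1 connect to across the arrow? On the left it is joined to O6, on the right to N5, and these two atoms are direct neighbours. And the product? C1-N5 is its new bond, giving N5 four substituents and a formal positive charge, while O6, now bonded to N5 alone, bears a formal negative charge.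

The geometries come from B3LYP-D3(BJ)/def2-SVP; the barriers, electronic energies in the gas phase, count from the minimum at the reactant end of the path. Between B3LYP-D3(BJ)/def2-SVP and ωB97M-V/def2-TZVP this step's barrier moves by -1.4 kcal/mol: from 76.5 kcal/mol to 75.1 kcal/mol. Eight of ten of the 120 steps of its class computed alike show a move between -2.1 kcal/mol and +3.6 kcal/mol, with a median of -0.6 kcal/mol: this step lies inside that span. The class's median move, -0.6 kcal/mol, is smaller than the allowance, so it is the allowance that counts; for a next step computed alike expect the barrier at ωB97M-V/def2-TZVP within 4.2 kcal/mol of its barrier at B3LYP-D3(BJ)/def2-SVP plus the class's median: eight of ten or more of the counted steps lay inside. On this step itself the barrier at B3LYP-D3(BJ)/def2-SVP lies 1.4 kcal/mol from the one at ωB97M-V/def2-TZVP; the median added brings it to 75.9 kcal/mol, 0.8 kcal/mol away: within the allowance. The 120 steps counted include this step.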